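How do the endo and exo paths differ when this cyclopropyl thioaldehyde adds across the diene?

Let us begin with what the two paths share. They start from the same two molecules, the diene `C1CC12[CH:7]=[CH:1][CH:5]=[CH:8]2` and the dienophile `C1CC1[CH:9]=[S:2]`. Read the diene atom by atom. It is a five-membered ring with double bonds between C7 and C1 and between C5 and C8. Its fifth ring atom is bonded to both C7 and C8, and it also belongs to a three-membered ring. The dienophile carries a cyclopropyl group on C9, and C9 is double-bonded to S2.

Here is the endo path as drawn: `C1CC12[CH:7]=[CH:1][CH:5]=[CH:8]2.C1CC1[CH:9]=[S:2]>>C1CC1[C@H:9]1[C@@H:7]2C3(CC3)[C@@H:8]([CH:5]=[CH:1]2)[S:2]1`. Now count the changes. Two bonds form, C7-C9 and C8-S2. C1-C5 rises to a double bond. C7-C1 and C5-C8 each drop to a single bond, and C9-S2 drops to a single bond. The exo path has this same list of bonds. On both paths, the reacting atoms at the transition state form a ring of six atoms: C7, C1, C5, C8, S2 and C9.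

Where, then, is the fork? It lies in the names of the paths and in the products they reach. The endo path ends in `[CH:1]1=[CH:5][C@H:8]2[S:2][C@@H:9](C3CC3)[C@@H:7]1C21CC1`, and the exo path ends in `[CH:5]1=[CH:1][C@H:7]2[C@H:9](C3CC3)[S:2][C@@H:8]1C21CC1`. Work through the two strings and you find the same atoms joined in the same way, with a different arrangement in space. Endo and exo are both named with reference to the cyclopropyl group on C9.

Several things are open. How far have the reacting atoms come at each transition state? How high is the barrier on each path? What distinguishes the two saddle points? And how do the two products compare?

Two conventions come into play from here on. The setting, unless another is named: electronic energy, ωB97M-V/def2-TZVP//B3LYP-D3(BJ)/def2-SVP, the gas phase, with a barrier measured from the separated molecules. In addition, by bond order is meant the Wiberg bond order in the IAO basis, at B3LYP-D3(BJ)/def2-SVP.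

Follow the endo path and the exo path up to their saddle points, and ask how much of the drawn change has happened there. The transition state is early in both paths.

Now the heights of the two barriers. Going from the exo path to the endo path lowers the barrier in electronic energy above the separated molecules at ωB97M-V/def2-TZVP//B3LYP-D3(BJ)/def2-SVP in the gas phase by 1.5 kcal/mol, from 10.1 kcal/mol to 8.6 kcal/mol. With those two barriers side by side, the endo path is favoured over the exo path, of the paths computed.

What distinguishes the saddle points themselves? Look at the two bonds that form, C7-C9 and C8-S2, on each path. At these structures, the two paths are about the same in the C7-C9 distance, the C8-S2 distance, the share of its change in bond order that C7-C9 has made and the share of its change in bond order that C8-S2 has made, all at the transition state.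

Each product holds a six-membered ring closed by C7-C9 and C8-S2. And the energies of the products at the end of each path? The reaction energy in electronic energy between the separate, relaxed molecules of the two sides at ωB97M-V/def2-TZVP//B3LYP-D3(BJ)/def2-SVP in the gas phase on the exo path, -26.6 kcal/mol, and that on the endo path, -27.1 kcal/mol, are about the same.

One pair of barriers remains, taken at the geometry's own level: the barrier in electronic energy above the separated molecules at B3LYP-D3(BJ)/def2-SVP in the gas phase on the exo path, 5.0 kcal/mol, is higher than that on the endo path, 3.6 kcal/mol.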